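Put yourself at the reactant end of the path, where no bond has started to change, and read the step as drawn: `C/[N:9]=[N+:6](\C)[N-:3]C(=O)C(F)(F)F.c1cc([C:5]#[CH:7])ccn1>>C[N:9]1[N:6](C)[N:3](C(=O)C(F)(F)F)[C:5](c2ccncc2)=[CH:7]1`. As drawn, from left to right, this step is a 1,3-dipolar cycloaddition of an azimine to an alkyne.

What do you have in front of you? Take the chain of three nitrogens in `C/[N:9]=[N+:6](\C)[N-:3]C(=O)C(F)(F)F` and walk along it. N9 carries a methyl group and is joined to N6 by a double bond. N6 carries a second methyl group and a formal positive charge. N3, at the other end of the chain, carries the formal negative charge. It is bonded to the carbonyl carbon of an acyl group, and that carbonyl carbon in turn bears a trifluoromethyl group. You see that the two ends of the chain differ: a methyl group on N9, an acyl group on N3.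

Now the partner, `c1cc([C:5]#[CH:7])ccn1`. What sits on its triple bond? C7 is the open end of the alkyne and carries one hydrogen. C5 carries a pyridine ring, attached at the ring position opposite the ring nitrogen.

Which bonds must form? Look at the product, `C[N:9]1[N:6](C)[N:3](C(=O)C(F)(F)F)[C:5](c2ccncc2)=[CH:7]1`, and follow the labels across the arrow. N9-C7 forms, joining the methyl-bearing nitrogen to the carbon with the hydrogen. N3-C5 forms, joining the acyl-bearing nitrogen to the carbon with the pyridine ring. That makes two new bonds, and as drawn no bond breaks. N9-N6 drops to a single bond. C7-C5, a triple bond on the left of the arrow, stands as a double bond on the right.

And the formal charges? On the right of the arrow, N6 and N3 are drawn neutral. Every group stays on the atom that carried it at the start. In the product, then, N9 and N6 are neighbours with a methyl group on each, N3 with its acyl group is bonded to C5 with its pyridine ring, and C7 with its hydrogen stands between C5 and N9.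

What lies between the two ends of the path? At the saddle point, the reacting atoms N9, N6, N3, C5 and C7 form a ring of five atoms.

A bond's progress is the share made of its change in Wiberg bond order from end to end of the path; the energies, electronic, in the gas phase, at B3LYP-D3(BJ)/def2-SVP, count from the complex of the two partners. The step has a barrier of 14.4 kcal/mol and a reaction energy of -55.9 kcal/mol. The saddle point has N9-C7 at 1.97 Å (bond order 0.42) and N3-C5 at 2.41 Å (bond order 0.20). At the saddle point the two forming bonds have come 29% of their way on the mean; its class, 158 steps computed alike, has a median of 30%, with eight of ten from 28% to 32%: this step lies at the lower edge of that span. Halved at the median of their reaction energies, -51.5 kcal/mol, these steps show a median of 29% at the saddle points of the more downhill half and of 30% in the other half: in this class the two halves do not part clearly; this step is of the more downhill half. Taken class by class, 87 classes computed alike: the classes' saddle points lie at a median of 27% in the third with the most downhill median reaction energies (-107.9 kcal/mol to -31.5 kcal/mol), 39% in the middle third, 51% in the third at the uphill end (-9.5 kcal/mol to +39.7 kcal/mol); this step's class, at -51.5 kcal/mol, belongs to the first third; for related steps textbooks know this direction, the more downhill the earlier the saddle point, as the Hammond postulate.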